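Notes to self on one step. Reactant end of the path: every bond stands as drawn, and everything starts from the structures: `Cc1cccc([C:6](C)=[O+:4][BH-:3](C)C)c1>>Cc1cccc([C@@H:6](C)[O:4][B:3](C)C)c1`. On the left, B3 carries two methyl groups, H3 and O4. B3 has the formal minus charge and O4 the formal plus. O4 is double-bonded to C6, and C6 also carries a methyl group and a benzene ring with a further methyl group on it, meta to C6. On the right, C6 has the former H3 as a new substituent and is a stereocentre, O4 is singly bonded to C6 and to B3, and B3 keeps its two methyl groups. Neither formal charge remains. Going by the drawing, H3-C6 is the new bond and B3-H3 breaks. C6-O4 drops to a single bond. B3-O4 is drawn single on both sides.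

The step drawn here, read from left to right, is a hydride shift from boron to carbon in the Lewis adduct of a borane and a carbonyl compound.

What stays open from the drawing alone: how high is the climb from the reactant end, where along the stretch of changing bonds does the transition state lie, what do the two bonds at H3 look like at that place, and how far have the bond changes come there?

Conventions for everything below: energies are given in electronic energy at B3LYP-D3(BJ)/def2-SVP in the gas phase, unless something else is named, and a barrier is counted from the minimum at the reactant end of the path; the bond orders are of Wiberg's kind, in the IAO basis.

Start with H3 and the two atoms that share it, B3 and C6: at 1% of the stretch of the path in which the bonds change the electronic energy at B3LYP-D3(BJ)/def2-SVP in the gas phase is 12.4 kcal/mol above the minimum at the reactant end of the path, with H3-C6 at 2.11 Å (bond order 0.04), B3-H3 at 1.24 Å (0.87).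

How high is the climb from the reactant end? The calculation finds a barrier of 13.2 kcal/mol in electronic energy above the minimum at the reactant end of the path at B3LYP-D3(BJ)/def2-SVP in the gas phase. Beside it stands a barrier of 11.9 kcal/mol in electronic energy above the minimum at the reactant end of the path at ωB97M-V/def2-TZVP//B3LYP-D3(BJ)/def2-SVP in the gas phase.

Where does the transition state lie on the stretch? The transition state comes at 17% of the stretch of the path in which the bonds change. And how do H3-C6 and B3-H3 stand at that place? At 17% of the stretch of the path in which the bonds change the electronic energy at B3LYP-D3(BJ)/def2-SVP in the gas phase is 13.2 kcal/mol above the minimum at the reactant end of the path, with H3-C6 at 1.92 Å (bond order 0.11), B3-H3 at 1.27 Å (0.77).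

How far have the bond changes come at the transition state? Judged by how far the bond changes have come at the transition state, 14% on average (under 40% early, over 60% late), the transition state is early; the per cent of the stretch says where it lies on the way, which is another measure. The path runs in one stage.

Now H3 once more, with C6 and B3 as the atoms to look at: at 100% of the stretch of the path in which the bonds change the electronic energy at B3LYP-D3(BJ)/def2-SVP in the gas phase is 16.1 kcal/mol below the minimum at the reactant end of the path, with H3-C6 at 1.12 Å (bond order 0.87), B3-H3 at 2.01 Å (0.03).

The point at 100% of that stretch is not the path's end: its energy stands 20.1 kcal/mol above the minimum at the product end of the path. The step as drawn has a reaction energy of -36.2 kcal/mol in electronic energy between the minima at the two ends of the path at B3LYP-D3(BJ)/def2-SVP in the gas phase.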